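Start with the labelled starting material, `COC(=O)C[C@H:2](C(C)C)[C:9](=O)[CH:1]=[N+:3]=[N-:7]`. At one end sits the diazo group: C1 carries one hydrogen and is bonded to N3, and N3 to N7, with a formal plus on N3 and a formal minus on N7. C1 is joined to C9, a ketone carbon with its oxygen. On the other side of C9 stands C2, a stereocentre with one hydrogen, an isopropyl group and a methylene group that leads on to a methyl ester.

The reaction as drawn is `COC(=O)C[C@H:2](C(C)C)[C:9](=O)[CH:1]=[N+:3]=[N-:7]>>COC(=O)C[C@H:2](C(C)C)[CH:1]=[C:9]=O.[N:3]#[N:7]`. This is a Wolff rearrangement, and the right side shows a ketene and dinitrogen. Go through the two sides atom by atom. N3 and N7 have left as dinitrogen, so C1-N3 breaks and N3-N7 ends as a triple bond. C2 is no longer on C9: C2-C9 breaks and C2-C1 forms, so this carbon has crossed over to the diazo carbon. C9 keeps its oxygen and C1 as its two neighbours, and C9-C1 rises to a double bond, which completes the ketene. No bond in the isopropyl group or the ester stands among those that change. In the drawing, C1 takes the place on C2 that C9 held in the reactant, so the stereocentre keeps its sense. How high is the pass for all of this?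

Energies are electronic, at B3LYP-D3(BJ)/def2-SVP; the barrier is counted from the minimum at the reactant end of the path; each number in a solvent rests on single points at the gas-phase geometries and is set against the gas phase; 0.5 kcal/mol or less counts as about the same. The calculation finds a barrier of 41.9 kcal/mol in the gas phase for this rearrangement. With the conductor-like model, acetonitrile raises the barrier by 0.2 kcal/mol; toluene raises it by 0.1 kcal/mol: both count as about the same as in the gas phase. C9 keeps its oxygen on both sides of the arrow. With SMD, acetonitrile raises the barrier by 0.8 kcal/mol; toluene raises it by 1.0 kcal/mol. C1 carries one hydrogen on both sides of the arrow. For toluene SMD leaves the barrier 0.9 kcal/mol above the conductor-like model's, the larger of the two gaps between the models. The charges are IAO charges. The labelled atoms are C2, the stereocentre; C9, the ketone carbon; C1, the diazo carbon; and N3 and N7, the two nitrogens; at them C2-C1 forms, C2-C9 and C1-N3 break, C9-C1 rises to a double bond, and N3-N7 goes from a double to a triple bond. The labelled atoms bear 0.35 e less charge, whatever its sign, at the transition state than at the reactant end of the path. Take 100 steps computed alike whose labelled atoms bear over 0.10 e less charge, signs aside, at the transition state: acetonitrile in the conductor-like model lowers the barrier in 31 of them, leaves it about the same in 35 and raises it in 34; this step is among the 35 with about the same barrier; in SMD acetonitrile raises this step's barrier. This step's gas-phase barrier is better taken from ωB97M-V/def2-TZVP, which on the same geometries gives 32.4 kcal/mol.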